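Start with the groups at the reacting atoms in this drawing: `O=[N+]([O-])[C@H]1C[C@H:3]2[CH:7]=[N:5][C@@H:2]1[N:8]=[N:4]2>>O=[N+]([O-])[C@H]1C[CH:3]=[CH:7][N:5]=[CH:2]1.[N:4]#[N:8]`. The step drawn here, read from left to right, is a retro-Diels-Alder loss of dinitrogen from the bicyclic adduct of an azine and an alkene. What sits on C2? You find one hydrogen, N8, N5 and a ring carbon that bears the nitro group. And on C3? You find one hydrogen, N4, C7 and a methylene group. The reactant is a bicycle with C2 and C3 as its bridgeheads, and you can count three bridges of two atoms between them: N8 and N4 joined by a double bond, N5 and C7 joined by a double bond, and the nitro-bearing carbon and the methylene carbon joined by a single bond. What stands on the other side? You have dinitrogen and a single six-membered ring with one nitrogen atom and a nitro group. Which bonds are gone? C3-N4 breaks and N8-C2 breaks. Which bonds are new? The labels show no new bond between atoms that were apart in the reactant; the change lies in the order of bonds already there. N4-N8 is the triple bond of dinitrogen on the product side. C3-C7 rises to a double bond, C2-N5 rises to a double bond, and N5-C7 drops to a single bond. The comparison is of electronic energies in the gas phase; the geometries come from B3LYP-D3(BJ)/def2-SVP and stay the same at both levels; reaction energies are differences between the separate, relaxed molecules of the two sides. At B3LYP-D3(BJ)/def2-SVP this step's reaction energy is -31.3 kcal/mol; at B3LYP-D3(BJ)/def2-TZVP it is -36.9 kcal/mol; that is a shift of -5.6 kcal/mol. Over 538 counted steps of this class, the same change of level shifts the reaction energy by -5.9 kcal/mol in the median, by -6.4 kcal/mol to -5.3 kcal/mol in eight of ten; among those counted, this step lies inside that span. On a further step of the class, the estimate of the reaction energy at B3LYP-D3(BJ)/def2-TZVP is the value at B3LYP-D3(BJ)/def2-SVP less 5.9 kcal/mol, with a margin of 0.6 kcal/mol, as far as that span reaches from the median; what the margin covers is the shift's spread among the counted steps, not the error of either level. Applied to this step, the rule turns -31.3 kcal/mol into -37.2 kcal/mol (less 5.9 kcal/mol), where B3LYP-D3(BJ)/def2-TZVP gives -36.9 kcal/mol; 0.3 kcal/mol apart, inside the margin.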